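`CC(C)(C)[N:9]=[N+:5]=[N-:4].C1[CH:7]=[CH:2]1>>CC(C)(C)[N:9]1[N:5]=[N:4][C@@H:2]2C[C@H:7]12`

`Clc1cccc([N:9]=[N+:5]=[N-:4])c1.C1[CH:7]=[CH:2]1>>Clc1cccc([N:9]2[N:5]=[N:4][C@H:2]3C[C@@H:7]23)c1`

The two reactions shown share their class: either one, taken from left to right as drawn, is a 1,3-dipolar cycloaddition of an azide to an alkene.

The tert-butyl member and the 3-chlorophenyl member share one partner on the left-hand side, cyclopropene, a three-carbon ring with a double bond between C7 and C2. They also share the azide chain N9, N5, N4 of the other partner, with a formal positive charge on N5 and a formal negative charge on N4. On the right-hand side of each member stands one molecule, in which a five-membered ring of N9, N5, N4, C2 and C7 shares the C7-C2 edge with the three-membered ring. The new bonds are N9-C7 and N4-C2: two bonds form, each joining an end of the azide chain to a ring carbon. N9-N5 drops to a single bond, and C7-C2 drops to a single bond. The formal charges on N5 and N4 are gone. The one changed group is the substituent on N9, an atom whose bonds change, and it sits directly on that atom on both sides. In the tert-butyl member, N9 carries a quaternary carbon bearing three methyl groups. In the 3-chlorophenyl member, N9 carries a carbon of a benzene ring, and the chlorine stands further off, at the meta position of that ring.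

The level B3LYP-D3(BJ)/def2-SVP and the gas phase are common to the four reaction energies; right-hand side less left-hand side, taken between the separate, relaxed molecules of the two sides: that is either member's reaction energy; structures are not part of the comparison: reactants and products are those of B3LYP-D3(BJ)/def2-SVP, and so are the harmonic frequencies; which member has the lower, that is the more negative, reaction energy is said only for differences above 1.0 kcal/mol; each free energy is that of ideal gases at 1 atm and 298.15 K; where two molecules become one, the free motion of two is traded for vibration in one, and the entropy so lost puts the reaction energy in free energy above the electronic one.

For the reaction energy in electronic energy the calculation returns -52.2 kcal/mol for the tert-butyl member and -54.5 kcal/mol for the 3-chlorophenyl member; the two differ by 2.3 kcal/mol, with the 3-chlorophenyl member the lower.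

In free energy, -34.4 kcal/mol is computed as the reaction energy of the tert-butyl member, -36.8 kcal/mol as that of the 3-chlorophenyl member: a difference of 2.4 kcal/mol, and the 3-chlorophenyl member lies lower.

The difference, the 3-chlorophenyl member's reaction energy less the tert-butyl member's, is itself a reaction energy: that of a formal exchange, the 3-chlorophenyl member's reaction run forwards and the tert-butyl member's run backwards.

As the kind of energy changes, the tert-butyl member's reaction energy shifts by +17.8 kcal/mol, the 3-chlorophenyl member's by +17.7 kcal/mol; the difference between the two changes by 0.1 kcal/mol, from -2.3 kcal/mol to -2.4 kcal/mol.

Within the class (490 counted pairs from 505 reactions), 0.4 kcal/mol is the median size of a difference's change, 17.6 kcal/mol that of a reaction energy's shift; in eight pairs out of ten the change is 0.7 kcal/mol or less; of 350 pairs with a lower member in electronic energy, that member is still the lower in free energy in 320, the other one in 1, and the call is too close in 29; that count includes this pair.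

For one more pair from the class, the difference in electronic energy serves as the estimate in free energy, to within 0.7 kcal/mol eight times out of ten; in 320 of the 350 ranked pairs the lower member stays the same; one reaction energy alone shifts by 17.6 kcal/mol in the median, at least double the 0.4 kcal/mol of a difference; the 0.7 kcal/mol reflects how the differences scatter, not how accurate the harmonic treatment is.

In this pair the difference changes by 0.1 kcal/mol, within the rule's 0.7 kcal/mol; and the 3-chlorophenyl member keeps the lower reaction energy from electronic energy to free energy.

How often such an estimate holds was counted on some computed cases of the class; for further cases it may hold less often.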